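The question is how high the barrier of this step lies, how long the new bond is at the transition state, and what that transition state looks like: `CC(=O)N(C)c1ccc[c:4]([N:8]=[N+:1]=[N-:6])[n:5]1>>CC(=O)N(C)c1ccc[c:4]2[n:8][n:1][n:6][n:5]12`. The forecaster could see the structures, the bonds that change, the level and the medium, and it could see no number of the calculation. The reactant has a six-membered ring with one nitrogen. The chain N8, N1, N6 hangs on C4, and C4 is bonded to the ring nitrogen N5. The methylated acetamido group stands on the other carbon beside N5. N5-N6 is the one bond that forms. The product has a five-membered ring fused to the six-membered one. The step drawn here, read from left to right, is an azide-tetrazole ring closure.

The forecaster reasoned that the lone pair of N5 would attack N6 as the azide chain bent. It reasoned that the amide group would withdraw electron density from the ring. The forecaster judged that this would make the N5 lone pair less nucleophilic and raise the barrier relative to the azidopyridine without the group. It also expected N6 to become more electrophilic as the chain bent, and that this would partly compensate. It expected N5-N6 at the transition state to lie well short of the nonbonded separation in the reactant and well above the final bond length. The forecaster pictured a transition state with the azide partly bent and the new bond partly formed. It concluded that this transition state would be central.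

The calculation comes next. Energies are given in electronic energy at ωB97M-V/def2-TZVP//B3LYP-D3(BJ)/def2-SVP in the gas phase, unless something else is named, and a barrier is counted from the reactant at its lowest located minimum. The saddle point has a single imaginary frequency of 312i cm-1. The path runs in one stage. The two sides of the step are linked by a reaction energy in electronic energy between the separate, relaxed molecules of the two sides at ωB97M-V/def2-TZVP//B3LYP-D3(BJ)/def2-SVP in the gas phase that comes to -0.6 kcal/mol. The climb to the saddle point is a barrier in electronic energy above the reactant at its lowest located minimum at ωB97M-V/def2-TZVP//B3LYP-D3(BJ)/def2-SVP in the gas phase that comes to 21.3 kcal/mol. The blind forecast of 23.0 kcal/mol for the barrier in electronic energy above the reactant at its lowest located minimum at ωB97M-V/def2-TZVP//B3LYP-D3(BJ)/def2-SVP in the gas phase lies 1.7 kcal/mol over the calculated value and counts as a hit.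

On the new bond, the optimised structure has an N5-N6 distance of 1.92 Å at the transition state. The forecast of 1.95 Å for N5-N6 is 0.03 Å longer than the calculated value and counts as a hit. The closed ring has an N5-N6 distance of 1.36 Å at the product end of the path.

The bond orders are of Wiberg's kind, in the IAO basis and the charges are IAO charges, at B3LYP-D3(BJ)/def2-SVP. The two atoms that join carry charges along the path. The ring nitrogen appears as N5 with a charge of -0.36 e at the reactant end of the path and as N5 with a charge of -0.19 e at the transition state. The azide terminus appears as N6 with a charge of -0.15 e at the reactant end of the path and as N6 with a charge of -0.10 e at the transition state. The three changing bonds show a bond order of 0.50 for N5-N6, a bond order of 1.18 for C4-N8 and a bond order of 2.02 for N1-N6. N5-N6 has made 42% of its change in bond order. On the position along the path, the blind forecast that the transition state would be central holds: the transition state is central.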